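What is the barrier of this step, when one saddle point can be quoted as several different numbers?

Start with the drawing: `C[N:1]=[C:7]=NC1CCC1.C[C:8](=[O:9])[OH:6]>>C[NH:1]/[C:7](=N/C1CCC1)[O:9][C:8](C)=[O:6]`. C7 is the central carbon of the carbodiimide. N1 on one side of it carries a methyl group, and the nitrogen on the other side carries a cyclobutyl group. C8 is the carboxyl carbon, bearing a methyl group, O9 and O6, and H6 sits on O6. The step drawn here, read from left to right, is an addition of a carboxylic acid to a carbodiimide over a ring of six, giving the O-acylisourea. As drawn, N1-H6 and C7-O9 form and O6-H6 breaks. N1-C7 and O9-C8 each drop to a single bond, and C8-O6 rises to a double bond.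

From the structures one would expect O9 to attack C7 as H6 passes from O6 to N1. The forecaster pictured a cycle through N1, C7, O9, C8, O6 and H6. The forecaster judged C7 strongly electrophilic between its two nitrogens. The forecaster thought the methyl and cyclobutyl groups too small to block the approach. For the energy of the whole step, the forecaster reasoned that a cumulated double bond would give way to two sigma bonds. It expected conjugation between N1 and the remaining imine to add further stabilisation. The step should therefore look clearly downhill in electronic energy.

Now fix the convention: unless something else is named, an energy here is an electronic energy at ωB97M-V/def2-TZVP on geometries from B3LYP-D3(BJ)/def2-SVP in the gas phase, and a barrier is counted from the separated molecules. The calculation gives a barrier in electronic energy above the separated molecules at ωB97M-V/def2-TZVP//B3LYP-D3(BJ)/def2-SVP in the gas phase that comes to 6.2 kcal/mol. For this climb, the blind forecast of 18.0 kcal/mol for the barrier in electronic energy above the separated molecules at ωB97M-V/def2-TZVP//B3LYP-D3(BJ)/def2-SVP in the gas phase was 11.8 kcal/mol too high.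

Walk along the kinds of energy from there. Next comes a barrier in electronic energy with zero-point energy above the separated molecules at ωB97M-V/def2-TZVP//B3LYP-D3(BJ)/def2-SVP in the gas phase that comes to 5.8 kcal/mol. Enthalpy brings a barrier in enthalpy above the separated molecules at ωB97M-V/def2-TZVP//B3LYP-D3(BJ)/def2-SVP in the gas phase that comes to 5.3 kcal/mol. The step to free energy yields a barrier in free energy (harmonic, 1 atm) above the separated molecules at ωB97M-V/def2-TZVP//B3LYP-D3(BJ)/def2-SVP in the gas phase that comes to 18.0 kcal/mol.

The treatment of low modes after Grimme gives each vibration an entropy between that of a harmonic oscillator and that of a free rotor, closer to the rotor the softer the vibration, while zero-point energy and enthalpy stay harmonic. That treatment yields a barrier in free energy (low modes after Grimme, 1 atm) above the separated molecules at ωB97M-V/def2-TZVP//B3LYP-D3(BJ)/def2-SVP in the gas phase that comes to 18.8 kcal/mol. With the other standard state we have a barrier in free energy (harmonic, 1 M) above the separated molecules at ωB97M-V/def2-TZVP//B3LYP-D3(BJ)/def2-SVP in the gas phase that comes to 16.1 kcal/mol. Its partner with the low-mode treatment is a barrier in free energy (low modes after Grimme, 1 M) above the separated molecules at ωB97M-V/def2-TZVP//B3LYP-D3(BJ)/def2-SVP in the gas phase that comes to 16.9 kcal/mol.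

Then ask where the count starts. The two partners can also begin as a complex. From that zero the saddle point stands at a barrier in electronic energy above the complex of the two partners at ωB97M-V/def2-TZVP//B3LYP-D3(BJ)/def2-SVP in the gas phase that comes to 17.4 kcal/mol. The same zero offers a barrier in free energy (low modes after Grimme, 1 atm) above the complex of the two partners at ωB97M-V/def2-TZVP//B3LYP-D3(BJ)/def2-SVP in the gas phase that comes to 16.5 kcal/mol.

Last, look at where the step leads. The path ends with a reaction energy in electronic energy between the minima at the two ends of the path at ωB97M-V/def2-TZVP//B3LYP-D3(BJ)/def2-SVP in the gas phase that comes to -4.9 kcal/mol. The geometry calculation has a reaction energy in electronic energy between the minima at the two ends of the path at B3LYP-D3(BJ)/def2-SVP in the gas phase that comes to -3.4 kcal/mol. The step also has a reaction energy in electronic energy between the separate, relaxed molecules of the two sides at ωB97M-V/def2-TZVP//B3LYP-D3(BJ)/def2-SVP in the gas phase that comes to -18.8 kcal/mol. The blind forecast of -14.0 kcal/mol for the reaction energy in electronic energy between the separate, relaxed molecules of the two sides at ωB97M-V/def2-TZVP//B3LYP-D3(BJ)/def2-SVP in the gas phase was 4.8 kcal/mol too high.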